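Which bonds change in this step, and between which atoms?

Start with what sits at the reacting atoms in `CC(C)(C)[C@H:9]([CH:2]=[CH2:5])[N+:1](C)(C)[O-:6]>>CC(C)(C)/[CH:9]=[CH:2]/[CH2:5][O:6][N:1](C)C`: a tert-butyl group and one hydrogen on C9, two methyl groups on N1.

The step drawn here, read from left to right, is a [2,3]-Meisenheimer rearrangement of an allylic amine oxide.

The reactant, `[CH2:5]=[CH:2][C@@H:9](C(C)(C)C)[N+:1](C)(C)[O-:6]`, has its nitrogen N1 bonded to the stereocentre C9 and to the oxygen O6. N1 carries a formal positive charge and O6 a formal negative charge. C9 also bears a vinyl group, whose inner carbon is C2 and whose methylene end is C5.

The product, `C[N:1](C)[O:6][CH2:5]/[CH:2]=[CH:9]/C(C)(C)C`, is a neutral open chain with no formal charges. O6 stands between C5 and N1 in it, and the new alkene, drawn trans, has C9 at its tert-butyl end.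

Now compare the two sides bond by bond. One bond is new on the product side: C5-O6 forms, joining the methylene end of the vinyl group to the oxygen. One bond is gone: C9-N1 breaks, and C9 is a stereocentre no longer. Between these two changes lies the carbon chain C9, C2, C5, where C2-C9 rises to a double bond and C5-C2 drops to a single bond.

A reaction energy here is the product side's energy less the reactant side's, taken between the reactant and the product, each at its lowest located minimum; in this class one molecule becomes another; everything here is at B3LYP-D3(BJ)/def2-SVP in the gas phase, the geometries and harmonic frequencies too.

The electronic reaction energy of this step, -22.1 kcal/mol, becomes -22.9 kcal/mol with zero-point energy: the correction amounts to -0.8 kcal/mol.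

Every vibration keeps some energy even at absolute zero, its zero-point energy, and the correction is the change of that energy; as many molecules leave as entered, and what changes is how stiff the vibrations are.

Whatever the class, over 17,607 computed steps in which one molecule becomes another, the largest with 26 non-hydrogen atoms, the correction has a median of 0.0 kcal/mol, and four in five lie between -0.9 kcal/mol and +1.9 kcal/mol; for a step whose class is not counted, that gives the rule by the count of molecules: the electronic reaction energy as it stands, margin 1.9 kcal/mol.

Counting this class alone, 91 steps give a median correction of -0.6 kcal/mol, four in five between -1.0 kcal/mol and -0.1 kcal/mol; this step lies inside that range.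

The class's rule gives a further step's reaction energy with zero-point energy as its electronic reaction energy less 0.6 kcal/mol, and its margin is 0.5 kcal/mol, and at least four in five of the counted corrections lie that near the median; the two margins come from how far the corrections scatter; the error of the level itself is in neither; the class's margin, 0.5 kcal/mol, is more than half of its median correction's 0.6 kcal/mol: the class's rule tells the sign of the correction rather than its size.

This step by the count of molecules: -22.1 kcal/mol unchanged, against -22.9 kcal/mol from the calculation, a gap of 0.8 kcal/mol, inside the count's margin of 1.9 kcal/mol.

By the class's median, -22.1 kcal/mol less 0.6 kcal/mol, the estimate for this step is -22.7 kcal/mol: a gap of 0.2 kcal/mol to the computed -22.9 kcal/mol, inside the class's margin of 0.5 kcal/mol; here the class's rule comes nearer.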